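Student: How high is the barrier when the amidine carbon in `[H]/N=C(\N)C(C)/C(N)=N\[H]` moves from carbon to nitrogen, and what does the transition state look like?

Let us begin with what the forecaster could see. It had the two drawn structures, the reactant `[H]/N=[C:6](/N)[CH:5](C)/[C:8](N)=[N:2]/[H]` and the product `[H]/N=[C:6](/N)[NH:2]/[C:8](N)=[CH:5]\C`, the list of bonds that change, and the level and medium at which the answer was wanted. It had no energy, no length and no bond order from any calculation.

Read the structures yourself. In the reactant C6 is bonded to C5, and C5 also bears a methyl group and C8. C8 carries an amino group and a double bond to N2. In the product C6 stands on N2. N2-C6 forms and C6-C5 breaks. The four reacting atoms C5, C8, N2 and C6 make up a ring of four atoms at the transition state.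

Now the reasoning from the structures alone. The forecaster reasoned that positive charge building on C6 would be spread over its two nitrogen atoms. It thought that C5 could hand its developing negative charge to the neighbouring amidine unit through the imine nitrogen. The forecaster concluded that such a polarized cleavage should cost less than a homolytic one, but that a small cyclic array with the rupture of a whole carbon-carbon bond would still demand a good deal of energy. For the geometry, the forecaster pictured the migrating carbon roughly equidistant from the atom that it leaves and the atom that it approaches. It expected both partial bonds to be long. From partial bonds of like extension the forecaster inferred a saddle point in the middle of the path.

Then comes the calculation, and geometry is the place to start. For the bond that is made, the optimised saddle point has N2-C6 at 1.60 Å at the transition state, against N2-C6 at 1.40 Å at the product end of the path. The blind forecast of 2.05 Å for N2-C6 at the transition state came out 0.45 Å too long. The bond that is given up starts as C6-C5 at 1.54 Å at the reactant end of the path, and the saddle point has C6-C5 at 2.02 Å at the transition state. On this second distance, the forecast of 2.15 Å for C6-C5 came out 0.13 Å too long, which counts as a hit.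

How far have the bonds come by then? A convention is needed here: the charges are IAO charges and the bond orders are of Wiberg's kind, in the IAO basis, at B3LYP-D3(BJ)/def2-SVP. By that measure N2-C6 has covered 66% of the way to its product bond order at the transition state, and C6-C5 has covered 51% of the way to its product bond order. Averaged, the two forming and breaking bonds have made 58% of their change in bond order on average. As for the place of the saddle point on the path, the blind forecast that the transition state would be central holds: the saddle point is central. The course of the bond changes is also on hand: along the path the bonds change in one stage. The structure is a true saddle point with a single imaginary frequency of 463i cm-1.

What remains is your question about the height. One more convention: the level is ωB97M-V/def2-TZVP//B3LYP-D3(BJ)/def2-SVP in the gas phase and the energies are given in electronic energy, unless something else is named; a barrier is counted from the minimum at the reactant end of the path. The two ends of the path are separated by a 10.3 kcal/mol reaction energy in electronic energy between the minima at the two ends of the path at ωB97M-V/def2-TZVP//B3LYP-D3(BJ)/def2-SVP in the gas phase. Two other functionals give a 68.7 kcal/mol barrier in electronic energy above the minimum at the reactant end of the path at B3LYP-D3(BJ)/def2-SVP in the gas phase and a 71.2 kcal/mol barrier in electronic energy above the minimum at the reactant end of the path at M06-2X/def2-TZVP//B3LYP-D3(BJ)/def2-SVP in the gas phase. The climb to the four-membered transition state comes out as a 70.7 kcal/mol barrier in electronic energy above the minimum at the reactant end of the path at ωB97M-V/def2-TZVP//B3LYP-D3(BJ)/def2-SVP in the gas phase. The blind forecast of 40.0 kcal/mol for the barrier in electronic energy above the minimum at the reactant end of the path at ωB97M-V/def2-TZVP//B3LYP-D3(BJ)/def2-SVP in the gas phase came out 30.7 kcal/mol too low.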